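`C[N+:8](=[CH2:3])[N-:5]C(=O)C(F)(F)F.CC/[CH:4]=[CH:9]/C>>CC[C@@H:4]1[CH2:3][N:8](C)[N:5](C(=O)C(F)(F)F)[C@H:9]1C`

`C[N+:8](=[CH2:3])[N-:5]C(=O)C(F)(F)F.CO/[CH:4]=[CH:9]/C>>CO[C@H:4]1[CH2:3][N:8](C)[N:5](C(=O)C(F)(F)F)[C@@H:9]1C`

Each of the two reactions drawn here, read from left to right, is a 1,3-dipolar cycloaddition of an azomethine imine to an alkene.

One change separates the two drawings: the group on C4 is an ethyl group in the ethyl member and a methoxy group in the methoxy member, attached through a carbon atom in the one and through an oxygen atom in the other. C4 is a reacting atom: the changed group stands directly on an atom that gains a bond. Note to self: the dipole is one and the same molecule for both members. It is a chain of three atoms, C3, N8 and N5. C3 is a methylene end, double-bonded to N8. N8 carries a methyl group and the formal positive charge. N5 carries the formal negative charge and a trifluoroacetyl group. The alkene partner has its double bond between C4 and C9, drawn trans, and C9 carries a methyl group. Two bonds form: C3-C4 and N5-C9. No bond breaks in the drawing. C3-N8 drops to a single bond, and C4-C9 drops to a single bond. Each product is neutral and holds a saturated five-membered ring with two neighbouring nitrogens. Going round it: N8, C3, C4, C9, N5, and back to N8. In each product C4 and C9 are stereocentres.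

Which barrier is the lower is said only for gaps over 1.0 kcal/mol; one set of geometries, from B3LYP-D3(BJ)/def2-SVP, serves both levels; both members' barriers are counted from the separated molecules; the kind of energy and the medium stay the same throughout: electronic energy, in the gas phase. Each member's transition state is the endo one; the exo paths are not compared here. Endo and exo go by the alkene's methyl group here, and not by the group that is varied.

At B3LYP/def2-SVP, the ethyl member has a barrier of 15.9 kcal/mol and the methoxy member one of 20.1 kcal/mol; between the two lies a gap of 4.2 kcal/mol, the ethyl member being the lower.

For the ethyl member the barrier at B3LYP-D3(BJ)/def2-SVP is 5.8 kcal/mol, for the methoxy member it is 9.9 kcal/mol; between the two lies a gap of 4.1 kcal/mol, the ethyl member being the lower.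

Set against B3LYP/def2-SVP, B3LYP-D3(BJ)/def2-SVP moves the ethyl member's barrier by -10.1 kcal/mol and the methoxy member's by -10.2 kcal/mol: the gap (the methoxy member's barrier less the ethyl member's) goes from +4.2 kcal/mol to +4.1 kcal/mol and so moves by 0.1 kcal/mol.

Among 94 counted pairs that 113 reactions of the class form, barriers move by 9.3 kcal/mol in the median, gaps by 0.8 kcal/mol, each taken without its sign; in eight of ten pairs the gap moves by 1.5 kcal/mol at most; of the 62 pairs with a called gap at B3LYP/def2-SVP the order is the same at B3LYP-D3(BJ)/def2-SVP for 52, the other way round for none and too close to call for 10; this pair is one of those counted.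

When a further pair of the class is taken up, the gap at B3LYP/def2-SVP stands for the gap at B3LYP-D3(BJ)/def2-SVP, give or take 1.5 kcal/mol in eight cases of ten; a barrier by itself moves by 9.3 kcal/mol in the median, at least twice as far as a gap (0.8 kcal/mol); what is counted is what the change of level does to a pair's gap, not the error of either level.

This pair's own move of the gap, 0.1 kcal/mol, lies within the 1.5 kcal/mol that covers eight cases of ten; and the order stands: the lower barrier is the ethyl member's at B3LYP/def2-SVP and at B3LYP-D3(BJ)/def2-SVP.

How often such an estimate holds was counted on some computed cases of the class; for further cases it may hold less often.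

With the geometries unchanged, a better level, ωB97M-V/def2-TZVP, gives barriers of 12.6 kcal/mol for the ethyl member and 17.3 kcal/mol for the methoxy member.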